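Notes to self: what "the barrier" means for one saddle point.

Reading the structures in `Clc1ccc([CH:2]=[N+:7]=[N-:3])cc1.C/[CH:8]=[CH:9]\C=O>>C[C@@H:8]1[N:3]=[N:7][C@H:2](c2ccc(Cl)cc2)[C@@H:9]1C=O`: C2 carries a hydrogen and the para-chlorophenyl ring, and it is bonded to N7, the central nitrogen with the formal positive charge. N3, at the end of the chain, has the formal negative charge. On the alkene, C8 carries a methyl group and C9 carries the aldehyde group. C2-C9 and N3-C8 are the two new bonds, so a ring of five atoms closes through C2, C9, C8, N3 and N7. C2-N7 drops to a single bond, and C9-C8 drops to a single bond. The step drawn here, read from left to right, is a 1,3-dipolar cycloaddition of a diazo compound to an alkene. The optimised transition state has the reacting atoms in a ring of five atoms, and it is s-trans: the oxygen of the non-reacting carbonyl group on C9 lies on the side of its bond to C9 away from the double bond C9-C8.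

How high is the climb to that structure? Which number is meant when somebody says "the barrier"? How far does it move with the kind of energy, how far with the level, how far with the medium? And where does the step end up?

A baseline first: the level is ωB97M-V/def2-TZVP//B3LYP-D3(BJ)/def2-SVP in the gas phase, the energies are given in electronic energy and a barrier is counted from the separated molecules, unless something else is named. For this saddle point the calculation gives a barrier of 12.7 kcal/mol at ωB97M-V/def2-TZVP//B3LYP-D3(BJ)/def2-SVP in the gas phase, in electronic energy, above the separated molecules.

Zero-point energy is the first correction, and the same saddle point stands at a barrier of 14.1 kcal/mol at ωB97M-V/def2-TZVP//B3LYP-D3(BJ)/def2-SVP in the gas phase, in electronic energy with zero-point energy, above the separated molecules. Enthalpy comes next, with a barrier of 13.5 kcal/mol at ωB97M-V/def2-TZVP//B3LYP-D3(BJ)/def2-SVP in the gas phase, in enthalpy, above the separated molecules. The free energy of activation is the difference in Gibbs free energy between the transition state and the reactants in their standard state. The harmonic treatment gives a barrier of 27.1 kcal/mol at ωB97M-V/def2-TZVP//B3LYP-D3(BJ)/def2-SVP in the gas phase, in free energy (harmonic, 1 atm), above the separated molecules. The low modes can be handled another way, and that version comes to a barrier of 28.0 kcal/mol at ωB97M-V/def2-TZVP//B3LYP-D3(BJ)/def2-SVP in the gas phase, in free energy (low modes after Grimme, 1 atm), above the separated molecules. The standard state is the final switch: the harmonic value becomes a barrier of 25.2 kcal/mol at ωB97M-V/def2-TZVP//B3LYP-D3(BJ)/def2-SVP in the gas phase, in free energy (harmonic, 1 M), above the separated molecules, and the low-mode value becomes a barrier of 26.2 kcal/mol at ωB97M-V/def2-TZVP//B3LYP-D3(BJ)/def2-SVP in the gas phase, in free energy (low modes after Grimme, 1 M), above the separated molecules.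

Now the same geometries at other levels. Side by side, the barrier in electronic energy above the separated molecules in the gas phase, always with the saddle point and the minima on both sides as optimised at B3LYP-D3(BJ)/def2-SVP, comes to 10.1 kcal/mol at B3LYP-D3(BJ)/def2-SVP, 17.9 kcal/mol at B3LYP/6-31G(d), 8.1 kcal/mol at B3LYP-D3(BJ)/6-31G(d), 10.0 kcal/mol at PBE0-D3(BJ)/def2-TZVP and 12.7 kcal/mol at ωB97M-V/def2-TZVP. Each level also has its own offset from the level of the geometries. To take them in turn, set against B3LYP-D3(BJ)/def2-SVP, B3LYP/6-31G(d)//B3LYP-D3(BJ)/def2-SVP raises the barrier, counted from the separated molecules, by 7.8 kcal/mol; both barriers are in electronic energy in the gas phase. Next, set against B3LYP-D3(BJ)/def2-SVP, B3LYP-D3(BJ)/6-31G(d)//B3LYP-D3(BJ)/def2-SVP lowers the barrier, counted from the separated molecules, by 2.0 kcal/mol; both barriers are in electronic energy in the gas phase. The third offset: set against B3LYP-D3(BJ)/def2-SVP, PBE0-D3(BJ)/def2-TZVP//B3LYP-D3(BJ)/def2-SVP moves the barrier, counted from the separated molecules, by 0.1 kcal/mol: the two values count as about the same; both barriers are in electronic energy in the gas phase.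

What does a continuum medium do to the climb? At B3LYP-D3(BJ)/def2-SVP, in electronic energy, a conductor-like polarizable continuum model of acetonitrile in place of the gas phase moves the barrier, counted from the separated molecules, by 0.1 kcal/mol: the two values count as about the same. Then, at B3LYP-D3(BJ)/def2-SVP, in electronic energy, the SMD (solvation model based on density) continuum model of acetonitrile in place of the gas phase moves the barrier, counted from the separated molecules, by 0.4 kcal/mol: the two values count as about the same. Moving to the other solvent, at B3LYP-D3(BJ)/def2-SVP, in electronic energy, a conductor-like polarizable continuum model of toluene in place of the gas phase moves the barrier, counted from the separated molecules, by 0.1 kcal/mol: the two values count as about the same. Finally, at B3LYP-D3(BJ)/def2-SVP, in electronic energy, the SMD (solvation model based on density) continuum model of toluene in place of the gas phase moves the barrier, counted from the separated molecules, by 0.1 kcal/mol: the two values count as about the same.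

Where does the step lead? The step has a -26.5 kcal/mol reaction energy at ωB97M-V/def2-TZVP//B3LYP-D3(BJ)/def2-SVP in the gas phase, in electronic energy, between the minima at the two ends of the path. The calculation finds a -16.8 kcal/mol reaction energy at B3LYP-D3(BJ)/def2-SVP in the gas phase, in electronic energy, between the minima at the two ends of the path.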